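The question is how high the barrier of the step `C[c:7]1[n:3][cH:6][cH:5][n:1][n:11]1.CC(=O)N[CH:10]=[CH2:4]>>CC(=O)N[C@@H:10]1[C@@:7]2(C)[N:3]=[CH:6][C@H:5]([N:1]=[N:11]2)[CH2:4]1` stands, how long its two forming bonds are at the transition state, and what kind of transition state this is.

The forecaster saw the structures, the bonds that change, the level and the medium, and it saw no number of the calculation. Partner A is `C[c:7]1[n:3][cH:6][cH:5][n:1][n:11]1`, which bears N1, N3, C5, C6, C7 and N11, and partner B is `[CH2:4]=[CH:10]NC(C)=O`, which bears C4 and C10. Partner A is a ring of six atoms. In that ring C7 carries the methyl group and stands between N3 and N11, while C5 stands between N1 and C6. In partner B, C10 carries the amide nitrogen and C4 is the methylene end of the double bond. Two bonds form, C7-C10 and C5-C4, and C10-C4 drops to a single bond. The product is bridged: C7 and C5 are linked through C10 and C4, through N11 and N1, and through N3 and C6.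

The forecaster reasoned that the ring would serve as an electron-poor diene across C7 and C5, with C10-C4 as the electron-rich dienophile. It expected the amide nitrogen to push electron density onto C4. It expected this to make C4 the nucleophilic end of the double bond and C10 the less reactive end. It reasoned that C5-C4 should therefore be the shorter bond at the transition state. The forecaster expected C7-C10 to stay long, with the methyl group on C7 delaying it further. The forecaster concluded that the transition state would lie on the early side of the path. For the barrier, it reasoned that the ring should be a good partner for this double bond. It argued that an amide nitrogen would be a weaker donor than an amine, and that the methyl group would raise the cost.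

Now to the calculation, beginning with the geometry. The transition state of this step has a single imaginary frequency of 540i cm-1, and the path has a single stage. Along the path the calculation locates C7-C10 measuring 1.58 Å at the product end of the path and C7-C10 measuring 2.34 Å at the transition state. The forecast of 2.60 Å for C7-C10 was 0.26 Å too long. Turning to the other new bond, the optimised structures have C5-C4 measuring 1.55 Å at the product end of the path and C5-C4 measuring 1.96 Å at the transition state. The forecast of 2.20 Å for C5-C4 was 0.24 Å too long.

The next matter is the height of the barrier. Unless something else is named, an energy here is an electronic energy at M06-2X/def2-TZVP on geometries from B3LYP-D3(BJ)/def2-SVP in the gas phase, and a barrier is counted from the separated molecules. The optimised geometries themselves carry a 17.3 kcal/mol barrier in electronic energy above the separated molecules at B3LYP-D3(BJ)/def2-SVP in the gas phase. The calculation arrives at a 21.4 kcal/mol barrier in electronic energy above the separated molecules at M06-2X/def2-TZVP//B3LYP-D3(BJ)/def2-SVP in the gas phase. The blind forecast of 22.0 kcal/mol for the barrier in electronic energy above the separated molecules at M06-2X/def2-TZVP//B3LYP-D3(BJ)/def2-SVP in the gas phase was 0.6 kcal/mol too high, which counts as a hit. For the step as a whole, the computed figure is a -12.5 kcal/mol reaction energy in electronic energy between the separate, relaxed molecules of the two sides at M06-2X/def2-TZVP//B3LYP-D3(BJ)/def2-SVP in the gas phase.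

What does the climb consist of? Bending the ring takes 23.9 kcal/mol of electronic energy to distort partner A into its transition-state shape at B3LYP-D3(BJ)/def2-SVP in the gas phase. The cost on the other side is 12.9 kcal/mol of electronic energy to distort partner B into its transition-state shape at B3LYP-D3(BJ)/def2-SVP in the gas phase. Against these costs stands an electronic interaction energy of -19.6 kcal/mol between the two distorted partners at the transition state at B3LYP-D3(BJ)/def2-SVP in the gas phase. On the frontier orbitals of the separated molecules, the gap from the HOMO of partner A to the LUMO of partner B at B3LYP-D3(BJ)/def2-SVP, 6.1 eV, is larger than the gap from the HOMO of partner B to the LUMO of partner A at B3LYP-D3(BJ)/def2-SVP, 4.2 eV. The orbitals of the narrow pairing are the HOMO of partner B at -6.3 eV at B3LYP-D3(BJ)/def2-SVP and the LUMO of partner A at -2.1 eV at B3LYP-D3(BJ)/def2-SVP.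

The final matter is the state of the bonds at the saddle point. The charges are IAO charges and the bond orders are of Wiberg's kind, in the IAO basis, at B3LYP-D3(BJ)/def2-SVP. Between the two molecules, partner B has given up 0.14 e of charge at the transition state, and partner A has taken up 0.14 e of charge at the transition state. Within the ring of partner A, the saddle point has a bond order of 1.61 for N11-N1 at the transition state and a bond order of 1.63 for N3-C6. The old double bond of partner B stands at a bond order of 1.39 for C10-C4. For the two new bonds, the bond order of C7-C10 at the transition state, 0.28, is smaller than that of C5-C4, 0.51. Put as progress, C7-C10 has covered 31% of the way to its product bond order at the transition state, and C5-C4 has covered 53% of the way to its product bond order. On average the two forming bonds stand at 42% of their change in bond order. The blind forecast that the transition state would be early does not hold: the transition state is central.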